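Which bonds have to be made and broken in `[H]/N=[CH:3]/[O:9][CH2:4][O:8]C>>[O:9]=[CH2:4].[H]/N=[CH:3]/[O:8]C`, and how high is the barrier of this step?

C3-O8 forms, C3-O9 breaks, C4-O8 breaks and C4-O9 rises to a double bond, all in the same step. The steps of its class are taken from two public data sets and computed anew: those in which the same pattern of bonds between the same elements forms, breaks and changes in order.

Now take the molecules one at a time. The reactant, `[H]/N=[CH:3]/[O:9][CH2:4][O:8]C`, is a single open chain of six heavy atoms, with no ring and no formal charge. At one end stands a nitrogen that bears a hydrogen and is doubly bonded to C3. C3 carries one hydrogen of its own and O9. O9 has two neighbours, C3 and C4. C4 is a methylene carbon with O9 on one side and O8 on the other. O8 links C4 to the methyl group at the other end of the chain.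

Look at the four reacting atoms: two carbons, C3 and C4, and two oxygens, O8 and O9. Along the chain they lie in the sequence C3, O9, C4, O8, and the bond to be made joins the two ends of that sequence. At the saddle point these reacting atoms form a ring of four atoms. The carbon-nitrogen double bond, the hydrogens and the methyl group stand on both sides of the arrow as they were.

One molecule becomes two. C3-O8 is the new bond in `[H]/N=[CH:3]/[O:8]C`, where C3 now bears O8 with its methyl group. The other product is formaldehyde, `[O:9]=[CH2:4]`, with a double bond between C4 and O9.

Barriers from the minimum at the reactant end of the path, in electronic energy, in the gas phase, on geometries optimised at B3LYP-D3(BJ)/def2-SVP. From M06-2X/def2-TZVP to ωB97M-V/def2-TZVP this step's barrier goes from 63.3 kcal/mol to 61.2 kcal/mol: by -2.1 kcal/mol. Of its class 112 steps are computed alike: for them that move has a median of -3.6 kcal/mol, and eight of ten lie between -5.0 kcal/mol and -2.8 kcal/mol: this step lies over the upper end of that span. In eight of ten or more of these steps the class's median, added to the barrier at M06-2X/def2-TZVP, gave the barrier at ωB97M-V/def2-TZVP to within 1.4 kcal/mol: on a next step of the class computed alike allow for that much. This step's own sum, 59.7 kcal/mol, misses its barrier at ωB97M-V/def2-TZVP by 1.5 kcal/mol: more than the allowance; without the median added the miss is 2.1 kcal/mol; this step is one of the 112 steps counted.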